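`CCO[C:2]1=[C:3](C)[O:5][C:9](=[O:6])[C:4]1=[O:8]`

Notes to self on this one. Start with what sits where. The ethoxy group is on C2 through its oxygen, and the methyl group is on C3. C2 and C3 are neighbours, joined by the carbon-carbon double bond of the ring. C3 also carries the ring oxygen O5. O5 goes on to C9, and C9 carries O6, outside the ring, by a double bond. C9 is bonded to C4, which carries O8, also by a double bond, and C4 closes back to C2. C9 bears nothing but O5, O6 and C4. So C9 and C4 are adjacent carbonyl carbons, and the ethoxy-bearing C2 is next door to C4. The ring counts five atoms: C2, C3, O5, C9 and C4.

The reaction as drawn: `CCO[C:2]1=[C:3](C)[O:5][C:9](=[O:6])[C:4]1=[O:8]>>CCO[C:2]([C:3](C)=[O:5])=[C:4]=[O:8].[C-:9]#[O+:6]`. The reactant is `CCOC1=C(C)OC(=O)C1=O`, and the two products are `CCOC(=C=O)C(C)=O` and `[C-]#[O+]`.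

As drawn, from left to right, this step is a loss of carbon monoxide from a furan-2,3-dione to an alpha-oxoketene.

Now the bonds, atom by atom. C9 departs with O6, so both ring bonds of C9 have to go. O5-C9 breaks. C9-C4 breaks. That makes two breaking bonds, and the ring is open once both are gone. No new bond joins atoms that were apart in the reactant; everything else is a change of order among bonds already there. On the departing fragment, C9-O6 is a double bond in the reactant and a triple bond in the drawn carbon monoxide, with a formal minus on C9 and a formal plus on O6. On the other fragment, O5-C3 rises to a double bond, so C3 ends as a ketone carbon still bearing its methyl group. C2-C3 drops to a single bond. C4-C2 rises to a double bond. C2 ends bonded to the ethoxy oxygen, to C3 and to C4. C4 is then the middle carbon of the ketene unit, with O8 on it by a double bond on both sides of the arrow.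

How far a bond has come means the share that it has made of its change in Wiberg bond order between the path's two ends; energies are electronic, at B3LYP-D3(BJ)/def2-SVP, in the gas phase, counted from the minimum at the reactant end of the path. The step has a barrier of 33.8 kcal/mol and a reaction energy of +26.3 kcal/mol. The saddle point in numbers: O5-C9 2.19 Å (bond order 0.19) and C9-C4 2.19 Å (bond order 0.28). On the mean the two breaking bonds have come 75% of their way at the saddle point; the 158 steps of its class computed alike show a median of 69%, eight of ten between 65% and 74%: this step lies at the upper edge of that span, within a point of its end. These steps split at their median reaction energy, +18.8 kcal/mol: the less uphill half has its saddle points at a median of 67%, the other half at 72%: in this class the bonds have come less far at the saddle points of the less uphill steps; this step is of the more uphill half. Three classes computed alike, in the order of their median reaction energies, each with that median and with the median of how far the bonds have come at its saddle points: 145 steps of the kind a 1,3-dipolar cycloaddition of an azide to an alkyne: -66.6 kcal/mol, 22%; 37 steps of the kind a transfer of two hydrogens from formic acid to an imine, drawn as one step: -17.3 kcal/mol, 50%; this step's own class, 158 steps: +18.8 kcal/mol, 69%. Over the steps of this step's class the bond in O5-C9's place is the further along at the saddle point in 78 of every 100, the one in C9-C4's place in 0; in 22 the two are level or no call can be made; for this step no call can be made. On a next step of this step's class allow for 5 points to either side of the class's median: eight of ten or more of its steps lie within that; less far the less uphill that next step is.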